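`C/[N:7]=[C:3](\C(F)(F)F)[O:2][c:5]1ccccc1`

C5-N7 and C5-O2 are the two bonds to be made and broken in `C/[N:7]=[C:3](\C(F)(F)F)[O:2][c:5]1ccccc1>>C[N:7]([C:3](C(F)(F)F)=[O:2])[c:5]1ccccc1`.

The step drawn here, read from left to right, is a Chapman rearrangement.

The reactant, `C/[N:7]=[C:3](/[O:2][c:5]1ccccc1)C(F)(F)F`, is an aryl imidate. Its reacting atoms form a chain that runs from N7 through C3 and O2 to C5, with a double bond between N7 and C3 and single bonds between C3 and O2 and between O2 and C5. The product, `C[N:7]([C:3](=[O:2])C(F)(F)F)[c:5]1ccccc1`, is a tertiary amide, in which N7 carries three carbon substituents and O2 is bound to C3 alone. Reactant and product are isomers: one molecule goes in, one comes out, and nothing enters or leaves.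

C5 is the phenyl carbon that carries the heteroatom, and it is the one atom of that ring whose bonds change. In the reactant it is joined to O2, and in the product it is joined to N7. C5-N7 forms and C5-O2 breaks in the same step, so the phenyl group passes from oxygen to nitrogen. Two further bonds change their order and are neither made nor broken. O2-C3 rises to a double bond, and C3-N7 drops to a single bond. The carbon-nitrogen double bond of the imidate is thus replaced by the carbon-oxygen double bond of the amide, and C3 stays bound to both heteroatoms throughout.

The groups at the reacting atoms are few. N7 bears a methyl group on both sides of the arrow, and in the reactant that is its only substituent besides C3. C3 bears a trifluoromethyl group on both sides of the arrow. O2 carries nothing beyond C3 and C5 in the reactant. The phenyl ring is otherwise unsubstituted: the two ring positions next to C5 carry hydrogen, as do the three positions beyond them. The phenyl ring is the only ring on either side of the arrow, and no hydrogen changes its place.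

A bond's progress is the share made of its change in Wiberg bond order from end to end of the path; the energies, electronic, in the gas phase, at B3LYP-D3(BJ)/def2-SVP, count from the minimum at the reactant end of the path.

The barrier comes to 43.6 kcal/mol, the reaction energy to -19.1 kcal/mol.

The saddle point in numbers: C5-N7 1.93 Å (bond order 0.45) and C5-O2 1.81 Å (bond order 0.49).

The 111 steps of its class, computed alike, have a median of 46% for how far the two forming and breaking bonds have come at the saddle point, and eight of ten lie between 45% and 47%; here it is 47% on the mean: this step lies at the upper edge of that span, within a point of its end.

These steps split at their median reaction energy, -18.7 kcal/mol: the more downhill half has its saddle points at a median of 46%, the other half at 46%: within a point of each other: in this class the two halves do not part; this step is of the more downhill half.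

Three classes computed alike, in the order of their median reaction energies, each with that median and with the median of how far the bonds have come at its saddle points: 248 steps of the kind a 1,3-dipolar cycloaddition of a diazo compound to an alkyne: -44.2 kcal/mol, 26%; this step's own class, 111 steps: -18.7 kcal/mol, 46%; 383 steps of the kind an azide-tetrazole ring closure: +0.9 kcal/mol, 36%.

Within one point of the median of this step's class: there lie eight of ten or more of its steps, and so much a next step of the class has to allow for. At the more reliable ωB97M-V/def2-TZVP the median reaction energy for the azide-tetrazole ring closure would be about -5 kcal/mol in place of +0.9 kcal/mol, so over half of the steps counted for it are downhill, not uphill.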